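`C[CH:7]=[CH2:6].C[C:2](N)=[O:1]`

Which bonds have to be made and which reduced in order among C2, O1, C6 and C7? You read them off the drawing: `C[CH:7]=[CH2:6].C[C:2](N)=[O:1]>>C[C:2]1(N)[O:1][CH:7](C)[CH2:6]1`. The steps of one class all share one pattern of changing bonds between the same elements; in this step a carbon-carbon bond forms, a carbon-oxygen bond forms, a carbon-carbon double bond becomes a single bond and a carbon-oxygen double bond becomes a single bond; the members are steps that start from two molecules, taken from a public data set and computed anew. In the steps of one class the same bonds change and the same ones share an atom; the members have at most 10 non-hydrogen atoms.

Now look at the two molecules you start from. One is propene, `[CH2:6]=[CH:7]C`: C7 and C6 share its double bond, C7 carries a methyl group and one hydrogen, and C6 is the methylene end with two hydrogens. The other is acetamide, `C[C:2](N)=[O:1]`: C2 carries a methyl group and an amino group, and O1 is its carbonyl oxygen.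

Where do the new bonds go? C2-C6 forms between the carbonyl carbon and the methylene end. O1-C7 forms between the carbonyl oxygen and the alkene carbon that carries the methyl group. C7-C6 drops to a single bond, and so does C2-O1.

What ring do the reacting atoms make at the saddle point? One of four atoms: C2, C6, C7 and O1.

And what do you get? The product, `C[CH:7]1[CH2:6][C:2](C)(N)[O:1]1`, is an oxetane, in which C2 now bears the methyl group, the amino group, O1 and C6.

Measured from the separated molecules, the two barriers share one level, B3LYP-D3(BJ)/def2-SVP in the gas phase, which also gave geometries and harmonic frequencies; in this class two molecules meet at the saddle point. Vibrations keep half a quantum each even at absolute zero: the zero-point energy; its change on the way to the saddle point goes into the barrier. This step's barrier: 56.1 kcal/mol in electronic energy, 57.3 kcal/mol with zero-point energy; the correction is +1.2 kcal/mol. Four in five of 181 counted steps of the class show a correction from +0.1 kcal/mol to +2.0 kcal/mol, median +1.0 kcal/mol; this step's correction lies inside that range. Adding 1.0 kcal/mol to the electronic barrier of each of these steps gave the one with zero-point energy to within 1.0 kcal/mol in at least four cases in five: the margin to keep. On this step the rule predicts 57.1 kcal/mol, the calculation finds 57.3 kcal/mol, 0.2 kcal/mol away, inside the margin.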